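The starting structure is a four-membered lactone, `CC[C@@:8]1(C2CCCC2)[CH2:1][C:5](=O)[O:3]1`. C8 is the ring carbon bonded to the ring oxygen O3, and it bears an ethyl group and a cyclopentyl group and no hydrogen. C1 is a ring methylene carbon and lies between C8 and C5. C5 is the carbonyl carbon, joined to O3, and its carbonyl oxygen lies outside the ring and carries no label. Going round the ring, one meets C8, C1, C5, O3 and then C8 again.

The ring can come apart in two ways, each cutting a pair of opposite ring bonds. On the first path C1-C5 and C8-O3 break. C1-C8 rises to a double bond and O3-C5 rises to a double bond. The alkene left behind is `C=C(CC)C1CCCC1`, beside carbon dioxide, and the labelled reaction is `CC[C@@:8]1(C2CCCC2)[CH2:1][C:5](=O)[O:3]1>>CC[C:8](C1CCCC1)=[CH2:1].O=[C:5]=[O:3]`. On the second path C1-C8 and O3-C5 break. C8-O3 rises to a double bond and C1-C5 rises to a double bond. The products are the ketone `CCC(=O)C1CCCC1` and the ketene `C=C=O`, and the labelled reaction is `CC[C@:8]1(C2CCCC2)[CH2:1][C:5](=O)[O:3]1>>CC[C:8](C1CCCC1)=[O:3].O=[C:5]=[CH2:1]`. The lactone is drawn here as the mirror image of the one on the first path, but either enantiomer can take either path. The same four ring bonds appear on both paths with their roles exchanged: what breaks on one path rises to a double bond on the other.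

From the structures alone, the forecaster reasoned that positive charge would develop at C8 on the carbon dioxide path. It reasoned that the ethyl and cyclopentyl groups should stabilise that charge. The forecaster thought that the ketene path would leave a poorly stabilised centre at C1 and that the groups on C8 could give no help there. It judged that ketene would be a high-energy molecule and that carbon dioxide would be an exceptionally stable one. The forecaster expected that the carbon dioxide path would have the lower barrier, and it guessed a size for the gap between the two.

Unless something else is named, an energy here is an electronic energy at ωB97M-V/def2-TZVP on geometries from B3LYP-D3(BJ)/def2-SVP in the gas phase, and a barrier is counted from the reactant at its lowest located minimum. On the ordering of the two barriers, the blind forecast that the loss of carbon dioxide path would have the lower barrier holds: the barrier in electronic energy above the reactant at its lowest located minimum at ωB97M-V/def2-TZVP//B3LYP-D3(BJ)/def2-SVP in the gas phase on the loss of carbon dioxide path, 36.6 kcal/mol, is lower than that on the loss of a ketene path, 56.0 kcal/mol. The margin is a separate matter: the blind forecast of 12.0 kcal/mol for the gap by which the loss of carbon dioxide path would lie below the other, both barriers taken in electronic energy above the reactant at its lowest located minimum at ωB97M-V/def2-TZVP//B3LYP-D3(BJ)/def2-SVP in the gas phase, came out 7.4 kcal/mol too small.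

The transition states come next, one path at a time. How far apart have the atoms of the two breaking bonds moved on the carbon dioxide path? The optimised saddle point has C1-C5 at 1.75 Å and C8-O3 at 2.23 Å at the transition state of the loss of carbon dioxide path. Distance alone compares poorly across a carbon-carbon and a carbon-oxygen bond, and bond orders give a common scale. Bond orders are Wiberg bond orders in the IAO basis, at B3LYP-D3(BJ)/def2-SVP. On that scale, C1-C5 has covered 36% of the way to its product bond order at the transition state of the loss of carbon dioxide path, and C8-O3 has covered 83% of the way to its product bond order. C8-O3 is further along than C1-C5 at the transition state of the loss of carbon dioxide path.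

The ketene path breaks the other pair of ring bonds. Its saddle point has C1-C8 at 2.36 Å and O3-C5 at 1.63 Å at the transition state of the loss of a ketene path. On the same scale, C1-C8 has covered 67% of the way to its product bond order, and O3-C5 has covered 45% of the way to its product bond order. Where along each path does the saddle point stand? The transition state is central in both paths.

Now the two paths can be set side by side. In the calculation, the barrier in electronic energy above the reactant at its lowest located minimum at ωB97M-V/def2-TZVP//B3LYP-D3(BJ)/def2-SVP in the gas phase of the loss of a ketene path lies 19.4 kcal/mol above that of the loss of carbon dioxide path. The loss of carbon dioxide path is favoured over the loss of a ketene path, of the paths computed.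

The products are the next question, each pair taken as separate molecules: the reaction energy in electronic energy between the separate, relaxed molecules of the two sides at ωB97M-V/def2-TZVP//B3LYP-D3(BJ)/def2-SVP in the gas phase on the loss of carbon dioxide path, -3.7 kcal/mol, is lower than that on the loss of a ketene path, 28.4 kcal/mol. One further pair of barriers remains: the barrier in electronic energy above the reactant at its lowest located minimum at B3LYP-D3(BJ)/def2-SVP in the gas phase on the loss of carbon dioxide path, 31.9 kcal/mol, is lower than that on the loss of a ketene path, 51.3 kcal/mol.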